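`C[C:7]1(C)[CH:3]=[C:1](c2ccc(F)cc2)[CH:8]=[CH:9][S:6]1`

Two methyl groups sit on C7 and a para-fluorophenyl group on C1 in the step drawn as `C[C:7]1(C)[CH:3]=[C:1](c2ccc(F)cc2)[CH:8]=[CH:9][S:6]1>>C[C:7](C)=[CH:3]/[C:1](c1ccc(F)cc1)=[CH:8]\[CH:9]=[S:6]`. The step drawn here, read from left to right, is a six-electron ring opening of a 2H-thiopyran, in which the bond from sulfur to the saturated ring carbon breaks, to an open-chain thiocarbonyl compound with a cis middle double bond.

The reactant is a six-membered ring of one sulfur atom and five carbon atoms. Within it S6 is joined to C7 and to C9, C7 to C3, C3 to C1, and C1 to C8, with C8 joined to C9 to close the ring. At the reacting atoms, C7 bears no hydrogen, whereas C3, C8 and C9 bear one hydrogen each. The sulfur atom has two carbon neighbours in the reactant, both through single bonds. The product is an open chain of six heavy atoms, with S6 at one terminus and C7 at the other. In the product S6 has C9 as its sole neighbour. S6-C7 breaks. The product side shows no bond between atoms that are unbonded in the reactant. C7-C3 rises to a double bond. C1-C8 rises to a double bond. S6-C9 rises to a double bond, which gives the thiocarbonyl group at the end of the chain. C3-C1 drops to a single bond. C8-C9 drops to a single bond. As drawn, C3 and C9 lie cis across C1-C8, and the para-fluorophenyl group on C1 lies trans to C9.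

One set of geometries, optimised at B3LYP-D3(BJ)/def2-SVP, serves both levels; all energies are electronic energies in the gas phase; reaction energies are differences between the reactant and the product, each at its lowest located minimum. The reaction energy of this step is 19.6 kcal/mol at M06-2X/def2-TZVP, 21.0 kcal/mol at ωB97M-V/def2-TZVP: the reaction energy shifts by +1.4 kcal/mol. For this class (290 counted steps), the shift has its median at +1.4 kcal/mol; +0.8 kcal/mol to +1.7 kcal/mol holds eight of ten; among those counted, this step lies inside that span. With a further step of this class in hand, the reaction energy at ωB97M-V/def2-TZVP is estimated as the one at M06-2X/def2-TZVP plus 1.4 kcal/mol, usually to within 0.6 kcal/mol (how far the span above reaches from its median); what the margin covers is the shift's spread among the counted steps, not the error of either level. On this step 19.6 kcal/mol plus 1.4 kcal/mol gives 21.0 kcal/mol, which is the value computed at ωB97M-V/def2-TZVP to the tenth.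

How often such an estimate holds was counted on some computed cases of the class; for further cases it may hold less often.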